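Student: How do these two molecules close the ring, and what does the transition state look like?

Tutor: Start with the drawn structures. To fix the names, partner A is `C=CC[N+:9](=[CH2:6])[O-:2]`, which bears O2, C6 and N9, and partner B is `[CH2:7]=[CH:1][Se]C`, which bears C1 and C7. In `C=CC[N+:9](=[CH2:6])[O-:2]`, N9 carries a formal positive charge, O2 a formal negative charge, and C6 is a methylene end joined to N9 by a double bond; an allyl group hangs on N9. In `C[Se][CH:1]=[CH2:7]`, C1 bears the methylselanyl group and C7 is the unsubstituted methylene end of the double bond. The product is `C=CC[N:9]1[CH2:6][CH2:7][C@H:1]([Se]C)[O:2]1`, a ring of five atoms as drawn. To get there, C6-C7 forms and O2-C1 forms. C6-N9 drops to a single bond, and C7-C1 drops to a single bond.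

What would one say from the structures alone? The forecaster reasoned that the selenium group lifts the filled orbital of the alkene and weights it toward C7, so that C7 should pair with C6 as the main orbital contact. It thought that selenium could steady positive charge on C1, so the approach of O2 should trail. From this it expected the carbon-carbon bond to be the further developed of the two and the shorter one at the saddle point. The forecaster judged the orbital gap to be moderate, and it expected a barrier a bit over the middle of the range for such cycloadditions.

Now the geometry. The optimised saddle point, an endo arrangement in which the reacting atoms form a ring of five atoms, has lengths of 2.09 Å for C6-C7 and 2.23 Å for O2-C1 at the transition state. For the carbon-carbon contact, the forecast of 2.15 Å for C6-C7 was 0.06 Å too long, which counts as a hit. The forecast of 2.45 Å for O2-C1 was 0.22 Å too long.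

How far has each bond come? A word on definitions: charges are IAO charges and bond orders are Wiberg bond orders in the IAO basis, at B3LYP-D3(BJ)/def2-SVP. By that measure C6-C7 stands at 45% of its change in bond order at the transition state, and O2-C1 stands at 31% of its change in bond order. On the question of the sequence, the blind forecast that C6-C7 would be further along than O2-C1 at the transition state has the numbers leaning in its favour: they put C6-C7 ahead, though not by enough on every measure for a firm call. As for the place along the path, this is an early transition state, and the path runs in one stage.

Only now the energy. The convention is this: the level is ωB97M-V/def2-TZVP//B3LYP-D3(BJ)/def2-SVP in the gas phase and the energies are given in electronic energy, unless something else is named; a barrier is counted from the complex of the two partners. The climb comes out as a barrier of 18.5 kcal/mol in electronic energy above the complex of the two partners at ωB97M-V/def2-TZVP//B3LYP-D3(BJ)/def2-SVP in the gas phase. The step ends with a -28.1 kcal/mol reaction energy in electronic energy between the minima at the two ends of the path at ωB97M-V/def2-TZVP//B3LYP-D3(BJ)/def2-SVP in the gas phase. Regarding the height, the blind forecast of 15.0 kcal/mol for the barrier in electronic energy above the complex of the two partners at ωB97M-V/def2-TZVP//B3LYP-D3(BJ)/def2-SVP in the gas phase was 3.5 kcal/mol too low.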